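`C[O:8][C:6][O:4]C.C[SiH3:7]`

Two methoxy groups sit on the reacting carbon of the left-hand partner: O4 and O8 are each joined to C6, and C6 carries nothing else. The other partner is methylsilane, whose silicon Si7 bears one methyl group and three hydrogens, among them H7. The reaction as drawn is `C[O:8][C:6][O:4]C.C[SiH3:7]>>C[O:8][C@@H:6]([O:4]C)[SiH2:7]C`. On the product side, C6 holds O4, O8, Si7 and the former H7. The C6-Si7 and C6-H7 bonds form, and the Si7-H7 bond breaks. The step drawn here, read from left to right, is an insertion of a singlet carbene into the Si-H bond of a hydrosilane.

From these structures the forecaster reasoned that the lone pairs of O4 and O8 should donate strongly into the empty p orbital of C6. Such a singlet carbene would be heavily stabilized against a bare or alkyl carbene. The forecaster argued that this stabilization should cost in two ways. The product would lose the donation from oxygen, so a large part of the energy gained should be paid back. The reaction energy was thus expected to be clearly exothermic but moderated. The hydride moving toward C6 would have to disrupt part of the donation at the transition state. The forecaster reasoned that the weak and polarized Si7-H7 bond should ease the insertion. A barrier should still remain.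

A number for the climb now needs a convention: energies are given in electronic energy at ωB97M-V/def2-TZVP//B3LYP-D3(BJ)/def2-SVP in the gas phase, unless something else is named, and a barrier is counted from the separated molecules. The calculation gives a barrier in electronic energy above the separated molecules at ωB97M-V/def2-TZVP//B3LYP-D3(BJ)/def2-SVP in the gas phase that comes to 14.9 kcal/mol. For the height of this saddle point, the blind forecast of 14.0 kcal/mol for the barrier in electronic energy above the separated molecules at ωB97M-V/def2-TZVP//B3LYP-D3(BJ)/def2-SVP in the gas phase lies 0.9 kcal/mol under the calculated value and counts as a hit.

The series of energies starts from this bare value. Next stands a barrier in electronic energy with zero-point energy above the separated molecules at ωB97M-V/def2-TZVP//B3LYP-D3(BJ)/def2-SVP in the gas phase that comes to 15.5 kcal/mol. The thermal terms then yield a barrier in enthalpy above the separated molecules at ωB97M-V/def2-TZVP//B3LYP-D3(BJ)/def2-SVP in the gas phase that comes to 14.8 kcal/mol. The activation quantity that enters a rate constant compares the transition state with its starting state at a given temperature and standard state. The first such value is a barrier in free energy (harmonic, 1 atm) above the separated molecules at ωB97M-V/def2-TZVP//B3LYP-D3(BJ)/def2-SVP in the gas phase that comes to 26.7 kcal/mol. The treatment of the low modes leads to a barrier in free energy (low modes after Grimme, 1 atm) above the separated molecules at ωB97M-V/def2-TZVP//B3LYP-D3(BJ)/def2-SVP in the gas phase that comes to 27.0 kcal/mol. The choice of standard state completes the series with a barrier in free energy (low modes after Grimme, 1 M) above the separated molecules at ωB97M-V/def2-TZVP//B3LYP-D3(BJ)/def2-SVP in the gas phase that comes to 25.1 kcal/mol.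

A second starting point is the complex that the two partners form. From there the calculation arrives at a barrier in electronic energy above the complex of the two partners at ωB97M-V/def2-TZVP//B3LYP-D3(BJ)/def2-SVP in the gas phase that comes to 18.5 kcal/mol. The same zero also carries a barrier in free energy (low modes after Grimme, 1 M) above the complex of the two partners at ωB97M-V/def2-TZVP//B3LYP-D3(BJ)/def2-SVP in the gas phase that comes to 20.3 kcal/mol. Counted from the complex of the two partners the barrier in electronic energy at B3LYP-D3(BJ)/def2-SVP in the gas phase is 4.6 kcal/mol higher than counted from the separated molecules. The depth of the complex is no sharp number here: in a double-zeta basis close partners borrow each other's basis functions, and that lowers both the complex and the transition state by a few kcal/mol against the separated molecules.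

The last question is where the step leads. The path shows a -36.7 kcal/mol reaction energy in electronic energy between the minima at the two ends of the path at ωB97M-V/def2-TZVP//B3LYP-D3(BJ)/def2-SVP in the gas phase. The same path shows a -38.1 kcal/mol reaction energy in electronic energy between the minima at the two ends of the path at B3LYP-D3(BJ)/def2-SVP in the gas phase. The step has a -40.3 kcal/mol reaction energy in electronic energy between the separate, relaxed molecules of the two sides at ωB97M-V/def2-TZVP//B3LYP-D3(BJ)/def2-SVP in the gas phase. The blind forecast of -47.0 kcal/mol for the reaction energy in electronic energy between the separate, relaxed molecules of the two sides at ωB97M-V/def2-TZVP//B3LYP-D3(BJ)/def2-SVP in the gas phase lies 6.7 kcal/mol under the calculated value.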